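We begin with the groups as drawn. In the ethyl member, `CC[CH:7]=[N+:2]=[N-:1].COC[C:9]#[CH:8]>>CC[C@H:7]1[N:2]=[N:1][CH:8]=[C:9]1COC`, C7 carries an ethyl group and a hydrogen, C9 carries the methoxymethyl group, and C8 carries a hydrogen. In the hydrogen member the diazo partner is `[CH2:7]=[N+:2]=[N-:1]`, and C7 carries two hydrogens. The alkyne `[CH:8]#[C:9]COC` stays as it is. Two bonds form, C7-C9 and N1-C8, and they close a five-membered ring. The one change sits on C7, an atom that gains a bond.

The forecaster reasoned that the ethyl group would donate electrons and push up the donor orbital of the dipole, narrowing its gap to the acceptor orbital of the alkyne. It argued that this should favour the ethyl member. Against that, the forecaster expected the ethyl and methoxymethyl groups to jostle as C7 meets C9. The forecaster thought the ethyl group would also stabilize the free dipole somewhat. The forecaster concluded that the electronic gain would outweigh these effects, and that the ethyl member should have the lower barrier. The forecaster also guessed a size for that gap.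

Here the level is ωB97M-V/def2-TZVP//B3LYP-D3(BJ)/def2-SVP in the gas phase, energies are told in electronic energy and a barrier is measured from the separated molecules, save where something else is named. On the direction, the blind forecast that the ethyl member would have the lower barrier holds: the barrier in electronic energy above the separated molecules at ωB97M-V/def2-TZVP//B3LYP-D3(BJ)/def2-SVP in the gas phase for the ethyl member, 13.6 kcal/mol, is lower than that for the hydrogen member, 16.0 kcal/mol. The blind forecast of 1.5 kcal/mol for the gap by which the ethyl member would lie below the other, both barriers taken in electronic energy above the separated molecules at ωB97M-V/def2-TZVP//B3LYP-D3(BJ)/def2-SVP in the gas phase, came out 0.9 kcal/mol too small, which counts as a hit. Set side by side, the barrier in electronic energy above the separated molecules at ωB97M-V/def2-TZVP//B3LYP-D3(BJ)/def2-SVP in the gas phase of the ethyl member lies 2.4 kcal/mol below that of the hydrogen member.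

Now we turn to the two transition states. Charges are IAO charges and bond orders are Wiberg bond orders in the IAO basis, at B3LYP-D3(BJ)/def2-SVP. We take the bond that touches the changed atom, C7-C9. The hydrogen member shows C7-C9 measuring 2.25 Å at the transition state of the hydrogen member, and the ethyl member shows C7-C9 measuring 2.28 Å at the transition state of the ethyl member. Then we move along the ring to N1-C8 and the charges on the other reacting atoms, where the two members are about the same in the N1-C8 distance, the charge on N1, the charge on C9 and the charge on C8, all at the transition state. Back on C7 itself, the charge on C7 at the transition state of the ethyl member, -0.14 e, is more positive than that at the transition state of the hydrogen member, -0.30 e. Along the path, the transition state is early in both members.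

Where does the step end? The rings on the board are `CC[C@H]1N=NC=C1COC` for the ethyl member and `COCC1=CN=NC1` for the hydrogen member, and for these the reaction energy in electronic energy between the separate, relaxed molecules of the two sides at ωB97M-V/def2-TZVP//B3LYP-D3(BJ)/def2-SVP in the gas phase for the ethyl member, -60.3 kcal/mol, is lower than that for the hydrogen member, -57.3 kcal/mol. We take one more look at the two barriers: the barrier in electronic energy above the separated molecules at B3LYP-D3(BJ)/def2-SVP in the gas phase for the hydrogen member, 12.7 kcal/mol, is higher than that for the ethyl member, 10.3 kcal/mol.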